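Start with what hangs on the reacting atoms in `[H]/N=C([N:3]=C)/[CH:5]=[CH:8]\C`. N3 is an imine nitrogen: on one side it carries a methylene group through a double bond, on the other it is bonded to the central carbon, which also bears the imine group with the N-H bond. C5 is attached to that same central carbon and is double-bonded to C8. C8 is the outer alkene carbon and carries a methyl group. In the product `[H]/N=C1\[N+:3](=C)[C@H:8](C)[CH-:5]1` the new bond C8-N3 forms. The alkene bond C5-C8 drops to a single bond. The drawn product is a four-membered ring made of the central carbon, the nitrogen and the two former alkene carbons. As drawn, N3 keeps its methylene group and bears a positive formal charge, while C5 bears a negative one.

From the structures alone, the forecaster reasoned that the alkene has no strong group to take up the negative charge arriving at C5. It thought that only the neighbouring imine could spread that charge. The forecaster judged N3 to be a poor nucleophile, on the mistaken premise that its lone pair would be tied up with the central carbon, whereas an imine's lone pair stays largely on the nitrogen. It reasoned that closing so small a ring would be costly, and that the gas phase would give the separated charges no help. The forecaster concluded that the product should lie high in energy and that the transition state should therefore look like the product. It expected a barrier beyond what ordinary pericyclic reactions need. The forecaster pictured a single continuous event, since only one bond is made.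

Now walk along the path, keeping an eye on the gap between N3 and C8. Two conventions come in here: the level is B3LYP-D3(BJ)/def2-SVP in the gas phase and the energies are given in electronic energy, unless something else is named; a barrier is counted from the minimum at the reactant end of the path, and bond orders are Wiberg bond orders in the IAO basis. Near the start of the stretch the nitrogen and the alkene carbon stand as follows: 5% into the stretch of the path in which the bonds change, the electronic energy at B3LYP-D3(BJ)/def2-SVP in the gas phase stands at 27.6 kcal/mol above the minimum at the reactant end of the path; C8-N3 is 2.34 Å long (bond order 0.06).

Where is the top of the hill? In the calculation, the transition state lies at 66% of the stretch of the path in which the bonds change. The climb to that point comes out as a barrier of 55.3 kcal/mol in electronic energy above the minimum at the reactant end of the path at B3LYP-D3(BJ)/def2-SVP in the gas phase. A second method on the same geometries returns a barrier of 58.2 kcal/mol in electronic energy above the minimum at the reactant end of the path at ωB97M-V/def2-TZVP//B3LYP-D3(BJ)/def2-SVP in the gas phase. On the height, the blind forecast of 45.0 kcal/mol for the barrier in electronic energy above the minimum at the reactant end of the path at B3LYP-D3(BJ)/def2-SVP in the gas phase came out 10.3 kcal/mol too low.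

How does the ring look once the top has been passed? Look again at the nitrogen-carbon contact: 76% into the stretch of the path in which the bonds change, the electronic energy at B3LYP-D3(BJ)/def2-SVP in the gas phase stands at 54.1 kcal/mol above the minimum at the reactant end of the path; C8-N3 is 1.76 Å long (bond order 0.68).

The blind forecast that the transition state would be late holds: judged by how far the bond changes have come, the transition state is late. As for the shape of the profile, the forecast that the path would run in one stage holds: the path runs in one stage.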